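Bonds to make and break, straight off the drawing: `COc1ccc([C:1]#[N+:4][CH2-:6])cc1.FC[C:3]#[CH:8]>>COc1ccc([C:1]2=[N:4][CH2:6][C:3](CF)=[CH:8]2)cc1`. The step drawn here, read from left to right, is a 1,3-dipolar cycloaddition of a nitrile ylide to an alkyne. Two bonds form, C1-C8 and C6-C3, and the drawing marks none as breaking.

The ylide is `[CH2-:6][N+:4]#[C:1]c1ccc(OC)cc1`. C1 carries an aryl ring with a methoxy group para to C1, and C1 is triply bonded to N4. N4 has the formal plus charge. C6, a methylene end with two hydrogens, has the formal minus charge and a single bond to N4.

The partner is `[CH:8]#[C:3]CF`, a terminal alkyne. C8 carries its one hydrogen, and C3 carries the fluoromethyl group, with the fluorine on that group's own carbon and none on a reacting atom.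

Pairing, worth getting straight: the aryl-bearing C1 bonds to the hydrogen-bearing C8, and the methylene C6 bonds to the fluoromethyl-bearing C3.

The product is `COc1ccc([C:1]2=[N:4][CH2:6][C:3](CF)=[CH:8]2)cc1`, with no formal charges. Its ring has five atoms, in the sequence C1, N4, C6, C3, C8. C8-C3 is triple in the alkyne and double in this ring. N4 and C1 are triply bonded in the ylide and doubly bonded here. C6 is now a ring methylene between N4 and C3.

The geometries are those optimised in the gas phase, and a solvent model enters by single-point energies on them; the barriers told here are electronic energies, all at B3LYP-D3(BJ)/def2-SVP; each barrier stands above the separated molecules. This step has a barrier of 2.4 kcal/mol in the gas phase and one of 3.1 kcal/mol in a conductor-like polarizable continuum model of acetonitrile, a shift of +0.7 kcal/mol with the change of medium. Among the steps counted for the class, 305 in all, the shifts centre on a median of +1.8 kcal/mol, with eight of ten inside +1.1 kcal/mol to +2.6 kcal/mol; this step is one of the counted; it lies below that span. Where a further step of this class comes in, add 1.8 kcal/mol to the value in the gas phase, and the result estimates that step's barrier in the conductor-like model of acetonitrile; the margin on that is 0.8 kcal/mol (so far does the span reach from its median); no error of a continuum model is in that margin, only the spread of the shift. Worked through for this step, 2.4 kcal/mol plus 1.8 kcal/mol equals 4.2 kcal/mol, beside 3.1 kcal/mol computed in the conductor-like model of acetonitrile, and that leaves 1.1 kcal/mol, outside the margin; without the 1.8 kcal/mol of the rule the gap is 0.7 kcal/mol, the smaller of the two: here the 1.8 kcal/mol takes the estimate further off.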